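The structures as drawn put a bromine atom directly on one reacting carbon and a fluorine atom one carbon away from another: `O=[C:1]=[CH:4]Br.FC[CH:3]=[O:9]>>O=[C:1]1[C@H:4](Br)[C@H:3](CF)[O:9]1`. As drawn, from left to right, this step is a [2+2] cycloaddition of a ketene with a carbonyl compound to a beta-lactone.

One molecule, bromoketene, holds a terminal oxygen doubly bonded to C1, and C1 is doubly bonded in turn to C4. C4 carries the bromine atom and one hydrogen, while C1 carries nothing beyond its two double bonds. The other molecule, fluoroacetaldehyde, has its carbonyl group between C3 and O9. C3 carries one hydrogen and the fluoromethyl group, and O9 carries nothing else. The fluorine stands on the methylene carbon, which lies outside the set of reacting atoms. Neither molecule holds a ring, and neither has a stereocentre as drawn.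

Four atoms take part in the change: C1 and C4 from the ketene, C3 and O9 from the aldehyde. The other oxygen of the ketene keeps its double bond to C1. Two new bonds form, and each joins one molecule to the other. The bond C4-C3 forms between the bromine-bearing carbon and the carbonyl carbon of the aldehyde. The bond C1-O9 forms between the central carbon of the ketene and the aldehyde oxygen. C4-C1 drops to a single bond, and C3-O9 drops to a single bond. No bond breaks as drawn, and no atom leaves.

New in the product is a four-membered ring of C1, C4, C3 and O9, with a carbonyl group outside the ring at C1. C4 now bears the bromine atom and C3 the fluoromethyl group, each with its hydrogen, and both carbons are stereocentres of defined configuration as drawn.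

In this class two molecules meet at the saddle point; level, geometries and harmonic frequencies: B3LYP-D3(BJ)/def2-SVP, gas phase; both barriers count from the separated molecules. Added here is the change in zero-point energy, the energy that a molecule's vibrations keep even at absolute zero. A correction of +1.8 kcal/mol leads from 15.4 kcal/mol in electronic energy to 17.2 kcal/mol with zero-point energy. 380 reactions of the class are counted: their median correction is +1.6 kcal/mol, and four of five run from +1.2 kcal/mol to +1.9 kcal/mol. Adding 1.6 kcal/mol to the electronic barrier of each of these reactions gave the one with zero-point energy to within 0.4 kcal/mol in at least four cases in five: the margin to keep. For this reaction the sum is 17.0 kcal/mol, the computed barrier 17.2 kcal/mol: a gap of 0.2 kcal/mol, inside the margin.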